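How do I read this hydrogen shift from its structures, and what margin belongs with its computed energy?

Start with the groups at the reacting atoms in `COC(OC)/[N:9]=[CH:7]/[CH:5]=[C:4](/C)[CH3:1]>>COC(OC)[NH:9]/[CH:7]=[CH:5]\[C:4](C)=[CH2:1]`. N9 carries a dimethoxymethyl group, a carbon with two methoxy groups and one hydrogen of its own. C7, the double-bond partner of N9, carries one hydrogen and is joined to C5. C5 also carries one hydrogen, and C4 at the end of the chain carries two methyl groups, one of them labelled C1, with H1 among its three hydrogens. As drawn, from left to right, this step is a [1,5] sigmatropic shift of hydrogen from a methyl group, cis to the imine carbon and facing the lone pair of nitrogen, to the nitrogen of a 1-azadiene, giving a dienamine.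

The molecule on the left is an azadiene with no formal charge. The molecule on the right is a dienamine, also with no formal charge, in which N9 bears the former H1 and C1 is a methylene end. H1-N9 forms and H1-C1 breaks. C1-C4 rises to a double bond, and C5-C7 rises to a double bond. C4-C5 drops to a single bond, and C7-N9 drops to a single bond. As drawn, N9 and C4 stand cis on C5-C7.

The energies are electronic, in the gas phase; each reaction energy is taken between the reactant and the product, each at its lowest located minimum; the two levels differ in how the energy is computed, not in the structures: the geometries are those of B3LYP-D3(BJ)/def2-SVP. The reaction energy of this step is 1.4 kcal/mol at M06-2X/def2-TZVP, 2.3 kcal/mol at ωB97M-V/def2-TZVP; that is a shift of +0.9 kcal/mol. For this class (71 counted steps), shifts run from +0.7 kcal/mol to +1.4 kcal/mol in eight cases of ten, with a median of +1.1 kcal/mol; this step is among those counted and lies inside that span. As to a further step of the class, add 1.1 kcal/mol to its reaction energy at M06-2X/def2-TZVP to estimate the one at ωB97M-V/def2-TZVP, give or take 0.4 kcal/mol (how far that span reaches from its median); what the margin covers is the shift's spread among the counted steps, not the error of either level. For this step the rule yields 1.4 kcal/mol plus 1.1 kcal/mol, that is 2.5 kcal/mol; the value computed at ωB97M-V/def2-TZVP is 2.3 kcal/mol, 0.2 kcal/mol away, inside the margin.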